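Look first at what the forecaster had on the desk and at what it lacked. It had the two structures, the list of bonds that change, the level and the medium. It lacked every number of the calculation: no energy, no length, no bond order. You are in the same seat now, so read the step as drawn, with labels on the reacting atoms: `O=C[C:6]1=[CH:4][CH2:7][O:3][S@@:9](=O)[CH2:8]1>>O=C[C:6]([CH:4]=[CH2:7])=[CH2:8].O=[S:9]=[O:3]`.

As drawn, from left to right, this step is a retro-hetero-Diels-Alder loss of sulfur dioxide from a sultine to a diene.

What can you read off? The reactant is a ring of six atoms: C6, C4, C7, O3, S9 and C8. C6 and C4 share the ring's double bond, and the aldehyde group stands on C6. C7 is bonded to O3, O3 to S9, S9 to C8, and C8 closes the ring at C6. S9 also carries a second oxygen, drawn double. On the right of the arrow stand a diene that keeps the aldehyde group on C6, and sulfur dioxide, which takes S9 and both oxygens with it. Two bonds break, C8-S9 and C7-O3. C6-C4 drops to a single bond, C4-C7 rises to a double bond, C8-C6 rises to a double bond, and O3-S9 rises to a double bond.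

What would you reason from that alone? How high should the barrier be? The forecaster reasoned that a long, weak carbon-sulfur bond and a very stable sulfur dioxide should make the fragmentation easy. It also argued that the aldehyde group should stabilise the new diene by conjugation, and the transition state to a lesser degree. The forecaster concluded that these points should pull the barrier down.

And the lengths at the transition state? The forecaster reasoned that the weaker C8-S9 should be stretched a long way. The forecaster expected the stronger C7-O3 to stay nearer its normal single-bond length. Where on the path should the saddle point lie? The forecaster judged that both bonds should be partly broken there, and that the transition state should be central.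

Now to the calculation. Energies are given in electronic energy at ωB97M-V/def2-TZVP//B3LYP-D3(BJ)/def2-SVP in the gas phase, unless something else is named, and a barrier is counted from the minimum at the reactant end of the path. How high is the climb? The calculation gives a 29.1 kcal/mol barrier in electronic energy above the minimum at the reactant end of the path at ωB97M-V/def2-TZVP//B3LYP-D3(BJ)/def2-SVP in the gas phase. The blind forecast of 23.0 kcal/mol for the barrier in electronic energy above the minimum at the reactant end of the path at ωB97M-V/def2-TZVP//B3LYP-D3(BJ)/def2-SVP in the gas phase was 6.1 kcal/mol too low. The step as a whole comes with a reaction energy of 10.9 kcal/mol in electronic energy between the minima at the two ends of the path at ωB97M-V/def2-TZVP//B3LYP-D3(BJ)/def2-SVP in the gas phase.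

Turn to the geometry, and begin at the sulfur end of the ring. You start with C8-S9 at 1.85 Å at the reactant end of the path and arrive at C8-S9 at 2.30 Å at the transition state. The forecast of 2.35 Å for C8-S9 was 0.05 Å too long, which counts as a hit. Cross the ring to the oxygen end. The optimised structures have C7-O3 at 1.42 Å at the reactant end of the path and C7-O3 at 2.00 Å at the transition state. The forecast of 2.05 Å for C7-O3 was 0.05 Å too long, which counts as a hit. But the guess that C7-O3 would stay nearer its normal single-bond length does not hold: it has stretched more than C8-S9. What motion carries the molecule over the top? You find a single imaginary frequency of 380i cm-1, and of the stretching of the two breaking bonds in the imaginary mode, C7-O3 makes up 75%.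

The bond orders are of Wiberg's kind, in the IAO basis and the charges are IAO charges, at B3LYP-D3(BJ)/def2-SVP. What do the bonds of the ring look like at the top of the climb? The carbon framework has a C8-C6 bond order of 1.36 at the transition state, a C4-C7 bond order of 1.44 and a C6-C4 bond order of 1.38. The departing sulfur and oxygen share an O3-S9 bond order of 1.12. O3 starts with a charge of -0.56 e on O3 at the reactant end of the path and arrives at a charge of -0.68 e on O3 at the transition state, while S9 goes from a charge of 1.25 e on S9 at the reactant end of the path to a charge of 1.28 e on S9 at the transition state.

Now the two breaking bonds. The bond order of C8-S9 at the transition state, 0.38, and that of C7-O3, 0.38, are about the same. How far have they come? C8-S9 has made 57% of its change in bond order at the transition state, and C7-O3 has made 61% of its change in bond order. The two breaking bonds have made 59% of their change in bond order on average, and the calculation assigns a synchronicity of 0.96 at the transition state. Along the path the bonds change in one stage. The blind forecast that the transition state would be central holds: the saddle point is central.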